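Note to self, on one step. Reading the drawn structures of `COc1ccc(Cn2cnc3c(Cc4ccccc4)n[c:3]([Cl:9])nc32)cc1.c1cc[n-:1]c1>>COc1ccc(Cn2cnc3c(Cc4ccccc4)n[c:3](-[n:1]4cccc4)nc32)cc1.[Cl-:9]`: C3 carries Cl9 and has a ring nitrogen on each side, in the six-membered ring of the fused ring system. The benzyl group stands on a carbon of that same ring, one ring nitrogen away from C3. The methoxybenzyl group stands on a nitrogen of the five-membered ring. N1 is the ring nitrogen of the pyrrolide and carries its formal negative charge. Two bonds have to change: C3-N1 forms and C3-Cl9 breaks, which gives chloride. In the product, the five-membered pyrrole ring is bonded to C3 through N1.

As drawn, the step is an attack of an anionic nucleophile at an aromatic carbon that bears a halogen.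

From the structures alone, the forecaster reasoned that C3 would be strongly electron-poor between its two ring nitrogens. The forecaster judged that pyrrolide would be a delocalised and only moderately basic anion. The two partners should attract each other through charge and dipole, and that attraction would be partly given up at the saddle point. The forecaster reasoned that the pyrrolide would also sacrifice some delocalisation there. Those two costs should make up the barrier. The forecaster pictured the saddle point with C3 pushed towards tetrahedral geometry. There C3-Cl9 should be moderately stretched, and C3-N1 should be partly formed but long.

Now the calculated geometries. The reactant has C3-Cl9 measuring 1.75 Å at the path's start. The computed saddle point shows lengths of 2.04 Å for C3-N1 and 1.77 Å for C3-Cl9 at the saddle. The forecast of 1.85 Å for C3-N1 ended up 0.19 Å too short. On the chlorine side, the guess of 2.05 Å for C3-Cl9 turned out 0.28 Å too long.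

The charges and the Wiberg bond orders are those of GFN2-xTB. How far has each bond changed at the transition state? The structure has a C3-N1 bond order of 0.38 at the saddle, beside a C3-Cl9 bond order of 0.92. Which partner supplies the electrons? The pyrrolide has given up charge at the saddle point, and the substrate has taken up charge at the saddle point.

How high does the barrier lie? For the energies, the zero is the partners' complex, with gas-phase electronic energy, unless noted. The origin of both geometries and energies is OrbMol v2, which is a neural network potential. This step has a barrier that comes to 11.3 kcal/mol. The blind guess of 13.0 kcal/mol for the barrier proved 1.7 kcal/mol too high. One starting conformer stands behind the barrier.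

Where does the step stop? The product has C3-N1 of length 1.41 Å at the path's end. The step closes with a reaction energy that comes to -38.8 kcal/mol between the two end minima, the products staying together as one complex. The potential imitates ωB97M-V with def2-TZVPD. The energy of the saddle point was lowered by three tenths of a kcal/mol, a correction fitted to DFT on steps of this kind.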